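The ring of reacting atoms at the transition state of `[CH2:5]=[S+:8][O-:4].CC(C)C(=O)[CH:9]=[CH2:6]>>CC(C)C(=O)[C@@H:9]1[CH2:5][S:8][O:4][CH2:6]1` has five members: C5, S8, O4, C6 and C9. Three of them come from one partner and two from the other.

Note to self: read the left side slowly. The three-atom partner is a short chain, with C5 double-bonded to S8 and S8 single-bonded to O4. It has a formal plus on S8 and a formal minus on O4, and C5 is a methylene end with its two hydrogens. The other partner is a vinyl ketone. C9 and C6 are the ends of its carbon-carbon double bond, and C6 is the terminal methylene. C9 carries one hydrogen and the carbonyl carbon, and the isopropyl group sits on the far side of that carbonyl carbon.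

Now the right side. The product has a saturated five-membered ring, running C9, C5, S8, O4, C6 and back to C9, with the isopropyl ketone hanging off C9. No atom in it carries a formal charge as drawn. Every atom on the left stands on the right, and the hydrogens stay where they were.

Reading the two sides against each other gives the new connections. The ends of the chain are C5 and O4, and the ends of the double bond are C9 and C6. C5-C9 forms, joining the methylene end of the chain to the carbon that bears the carbonyl group. O4-C6 forms, joining the oxygen end of the chain to the terminal methylene. Both new bonds belong to the same step. S8 ends with two single bonds, to C5 and O4, and its formal plus is gone. O4 also ends with two single bonds, to S8 and C6, and its formal minus is gone. The carbonyl oxygen takes no part and is drawn the same on both sides. C9 ends with four different neighbours, namely hydrogen, the carbonyl carbon, C5 and C6, so the product is drawn with a defined configuration there. The transition state is exo, with the ketone's carbonyl group s-cis to the reacting C9-C6 double bond.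

Energies are electronic, at B3LYP-D3(BJ)/def2-SVP; the barrier is counted from the complex of the two partners; each number in a solvent rests on single points at the gas-phase geometries and is set against the gas phase; 0.5 kcal/mol or less counts as about the same. For this step the calculation gives a barrier of 15.7 kcal/mol in the gas phase. For acetonitrile, the conductor-like model lowers the barrier by 1.1 kcal/mol; SMD lowers it by 2.5 kcal/mol. For toluene, the conductor-like model lowers the barrier by 0.6 kcal/mol; SMD lowers it by 1.8 kcal/mol. Acetonitrile and toluene leave the barrier about where the other does, 0.5 kcal/mol apart, both in the conductor-like model. By charge is meant the IAO charge. The labelled atoms are C5, S8 and O4 of `[CH2:5]=[S+:8][O-:4]` and C9 and C6 of `[CH2:6]=[CH:9]C(=O)C(C)C`: C5-C9 forms, O4-C6 forms, C5-S8 drops to a single bond, C9-C6 drops to a single bond, and S8-O4 is drawn single on both sides. The labelled atoms bear 0.48 e less charge, whatever its sign, at the transition state than at the reactant end of the path. Take 100 steps computed alike whose labelled atoms bear over 0.10 e less charge, signs aside, at the transition state: acetonitrile in the conductor-like model lowers the barrier in 30 of them, leaves it about the same in 35 and raises it in 35; this step is among the 30 with the lower barrier; in SMD acetonitrile lowers this step's barrier. B3LYP-D3(BJ)/def2-SVP puts this step's gas-phase barrier too low: on the same geometries ωB97M-V/def2-TZVP gives 22.8 kcal/mol.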